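The question is how high the barrier of the step `Cl[C:8]1=[CH:7][CH:9]=[CH:5]CC1.O=C(C(F)(F)F)[CH:6]=[CH2:3]>>O=C(C(F)(F)F)[C@@H:6]1[C@:8]2(Cl)CC[C@@H:5]([CH:9]=[CH:7]2)[CH2:3]1` lies, how long its two forming bonds are at the transition state, and how far along the path that transition state stands. The forecaster could see the structures, the bonds that change, the level and the medium, and it could see no number of the calculation.

The step drawn here, read from left to right, is a Diels-Alder reaction. Partner A is `Cl[C:8]1=[CH:7][CH:9]=[CH:5]CC1`, which bears C5, C7, C8 and C9, and partner B is `[CH2:3]=[CH:6]C(=O)C(F)(F)F`, which bears C3 and C6.

Partner A is a six-membered ring. C8-C7 and C9-C5 are drawn double and are joined by the single bond C7-C9, and two methylene carbons close the ring between C5 and C8. C8 carries the chlorine atom. In partner B, C6-C3 is drawn double, C6 carries the trifluoroacetyl group and C3 is a methylene end. C8-C6 and C5-C3 are the two new bonds. C7-C9 rises to a double bond, while C8-C7, C9-C5 and C6-C3 each drop to a single bond. In the product, C8 and C5 are bridgeheads joined by three two-carbon bridges: C7-C9, the former methylene pair, and C6-C3. The chlorine atom stays on C8 and the trifluoroacetyl group stays on C6.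

The forecaster reasoned that the carbonyl flanked by the trifluoromethyl group would pull density from C6 and especially from C3, and that donation from partner A into partner B would drive the step. The forecaster expected C5-C3 to be the further advanced of the two new bonds, because it would join the unsubstituted end of partner A to the unhindered terminal carbon of partner B. C8-C6 was expected to stay long, since it would join two substituted carbons, one carrying the chlorine and the other the ketone. The forecaster reasoned that the barrier would mainly reflect a cyclic partner A already held in the reactive shape, a very activated partner B and mild deactivation by the chlorine. The forecaster concluded that the transition state would be central, with one bond well formed and the other still long.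

Now the geometry. The saddle point in the calculation is exo, has the carbonyl of the trifluoroacetyl group s-cis to C6-C3, has a ring of six reacting atoms, and carries a single imaginary frequency of 468i cm-1. Its optimised structure has a C5-C3 distance of 2.01 Å at the transition state. The forecast of 2.15 Å for C5-C3 came out 0.14 Å too long, which counts as a hit. The second new bond appears with a C8-C6 distance of 2.75 Å. The forecast of 2.60 Å for C8-C6 came out 0.15 Å too short, which counts as a hit.

How far have the bonds come? By bond order is meant the Wiberg bond order in the IAO basis, by charge the IAO charge, at B3LYP-D3(BJ)/def2-SVP. The forming pair appears as C5-C3 with a bond order of 0.48 at the transition state and C8-C6 with a bond order of 0.16. The ring of partner A has C8-C7 with a bond order of 1.51, C7-C9 with a bond order of 1.35 and C9-C5 with a bond order of 1.38. Partner B has C6-C3 with a bond order of 1.39. For the forming pair, C5-C3 has covered 49% of the way to its product bond order, while C8-C6 has covered 17% of the way to its product bond order. The two forming bonds have made 33% of their change in bond order on average. The blind forecast that the transition state would be central does not hold: this is an early transition state. The path has a single stage, and along the path C5-C3 changes before C8-C6. In the motion across the saddle point, C5-C3 makes up 90% of the stretching of the two forming bonds in the imaginary mode, while C8-C6 makes up 10% of the stretching of the two forming bonds in the imaginary mode.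

Next, the orbitals and the charge. Partner A offers the HOMO of partner A at -5.9 eV at B3LYP-D3(BJ)/def2-SVP and the LUMO of partner A at -1.1 eV at B3LYP-D3(BJ)/def2-SVP. Partner B offers the HOMO of partner B at -7.9 eV at B3LYP-D3(BJ)/def2-SVP and the LUMO of partner B at -2.7 eV at B3LYP-D3(BJ)/def2-SVP. Of the two pairings, the gap from the HOMO of partner A to the LUMO of partner B at B3LYP-D3(BJ)/def2-SVP, 3.2 eV, is smaller than the gap from the HOMO of partner B to the LUMO of partner A at B3LYP-D3(BJ)/def2-SVP, 6.9 eV. Between the molecules, partner A has given up 0.23 e of charge at the transition state, and partner B has taken up 0.23 e of charge at the transition state.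

Now the energies. Unless something else is named, an energy here is an electronic energy at ωB97M-V/def2-TZVP on geometries from B3LYP-D3(BJ)/def2-SVP in the gas phase and a barrier is counted from the separated molecules. Reaching the saddle-point geometry takes 17.6 kcal/mol of electronic energy to distort partner A into its transition-state shape at B3LYP-D3(BJ)/def2-SVP in the gas phase. Partner B needs 11.7 kcal/mol of electronic energy to distort partner B into its transition-state shape at B3LYP-D3(BJ)/def2-SVP in the gas phase. Against these stands an electronic interaction energy of -23.2 kcal/mol between the two distorted partners at the transition state at B3LYP-D3(BJ)/def2-SVP in the gas phase. The step as a whole has a -37.5 kcal/mol reaction energy in electronic energy between the separate, relaxed molecules of the two sides at ωB97M-V/def2-TZVP//B3LYP-D3(BJ)/def2-SVP in the gas phase. With the saddle point and the minima on both sides kept as optimised at B3LYP-D3(BJ)/def2-SVP, the barrier in electronic energy above the separated molecules in the gas phase comes to 6.0 kcal/mol at B3LYP-D3(BJ)/def2-SVP, 11.0 kcal/mol at B3LYP-D3(BJ)/def2-TZVP, 11.7 kcal/mol at M06-2X/6-311+G(d,p), 16.1 kcal/mol at ωB97X-D/def2-TZVP and 15.5 kcal/mol at ωB97M-V/def2-TZVP. The blind forecast of 16.0 kcal/mol for the barrier in electronic energy above the separated molecules at ωB97M-V/def2-TZVP//B3LYP-D3(BJ)/def2-SVP in the gas phase came out 0.5 kcal/mol too high, which counts as a hit.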